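In `CC(=O)/[CH:3]=[N+:8](/C)[O-:7].C1CC1[C:4]#[CH:9]>>CC(=O)[C@@H:3]1[N:8](C)[O:7][CH:9]=[C:4]1C1CC1` two new bonds have to be made: C3-C4 and O7-C9. C3-N8, drawn double on the left, drops to a single bond. C4-C9, drawn triple on the left, is a double bond on the right. C3 carries the carbonyl group, N8 carries a methyl group, and C4 carries the cyclopropyl group, while C9 bears a hydrogen. On the right, C3, N8, O7, C9 and C4 stand in a five-membered ring.

The step drawn here, read from left to right, is a 1,3-dipolar cycloaddition of a nitrone to an alkyne.

At which level was the saddle point between these two sides located? The saddle point and the minima on both sides were optimised at B3LYP-D3(BJ)/def2-SVP, in the gas phase. At the saddle point the reacting atoms form a ring of five atoms, and the shape is s-trans: the non-reacting carbonyl group on C3 has its oxygen on the side of its bond to C3 away from the double bond C3-N8. Every other level below is a single point on those geometries.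

How high is the barrier of this step, and how far does its number differ from level to level? For the energies, unless something else is named, an energy here is an electronic energy at B3LYP-D3(BJ)/def2-SVP in the gas phase and a barrier is counted from the separated molecules.

What does a single point at PBE0-D3(BJ)/def2-SVP do to the barrier? Set against B3LYP-D3(BJ)/def2-SVP, PBE0-D3(BJ)/def2-SVP//B3LYP-D3(BJ)/def2-SVP lowers the barrier, counted from the separated molecules, by 1.4 kcal/mol; both barriers are in electronic energy in the gas phase.

And PBE0-D3(BJ)/def2-TZVP, which keeps that functional and changes the basis set? Set against B3LYP-D3(BJ)/def2-SVP, PBE0-D3(BJ)/def2-TZVP//B3LYP-D3(BJ)/def2-SVP raises the barrier, counted from the separated molecules, by 2.7 kcal/mol; both barriers are in electronic energy in the gas phase.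

What of the last level, which shares its basis set with the one just named and has another functional? Set against B3LYP-D3(BJ)/def2-SVP, M06-2X/def2-TZVP//B3LYP-D3(BJ)/def2-SVP raises the barrier, counted from the separated molecules, by 5.6 kcal/mol; both barriers are in electronic energy in the gas phase.

What, then, are the barriers themselves, level by level? The calculation gives an 8.5 kcal/mol barrier at B3LYP-D3(BJ)/def2-SVP in the gas phase, in electronic energy, above the separated molecules. Next in line stands a 7.1 kcal/mol barrier at PBE0-D3(BJ)/def2-SVP//B3LYP-D3(BJ)/def2-SVP in the gas phase, in electronic energy, above the separated molecules. The third entry is an 11.2 kcal/mol barrier at PBE0-D3(BJ)/def2-TZVP//B3LYP-D3(BJ)/def2-SVP in the gas phase, in electronic energy, above the separated molecules. The fourth, computed on the same structures, is a 14.1 kcal/mol barrier at M06-2X/def2-TZVP//B3LYP-D3(BJ)/def2-SVP in the gas phase, in electronic energy, above the separated molecules.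

What energy separates the two sides of the drawn step, with the five-membered ring closed on the right? In the same order of levels, the computed value is a -46.3 kcal/mol reaction energy at B3LYP-D3(BJ)/def2-SVP in the gas phase, in electronic energy, between the separate, relaxed molecules of the two sides. Next stands a -53.9 kcal/mol reaction energy at PBE0-D3(BJ)/def2-SVP//B3LYP-D3(BJ)/def2-SVP in the gas phase, in electronic energy, between the separate, relaxed molecules of the two sides. The third value is a -48.3 kcal/mol reaction energy at PBE0-D3(BJ)/def2-TZVP//B3LYP-D3(BJ)/def2-SVP in the gas phase, in electronic energy, between the separate, relaxed molecules of the two sides. The fourth is a -45.8 kcal/mol reaction energy at M06-2X/def2-TZVP//B3LYP-D3(BJ)/def2-SVP in the gas phase, in electronic energy, between the separate, relaxed molecules of the two sides.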